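A: Begin with the drawn structures: `c1(c(C[N:4]2[CH2:3]C(N3CCOCC3)=NC2=O)c(ccc1)Cl)Cl.O=C1[N:1]([O:5])C(c2c1cccc2)=O>>O=C1[N:4]([CH:3]C(N2CCOCC2)=N1)Cc1c(Cl)cccc1Cl.c12ccccc2C(=O)[N:1](C1=O)[OH:5]`. The substrate carries a five-membered ring with a carbonyl group and a morpholine ring on it. C3 is the ring carbon that bears H3. N4 sits next to it and carries a benzyl group with two chlorines on its aromatic ring. The phthalimide oxyl has O5 on N1. Across the arrow, C3-H3 breaks and H3-O5 forms.

B: What kind of step is that?

A: As drawn, the step is a hydrogen atom transfer to the phthalimide N-oxyl radical.

B: What would someone reason from the structures alone?

A: The forecaster saw the drawings, the changing bonds, the method and what was asked, and no number. It reasoned that O5 should be electrophilic because N1 carries two acyl groups. It expected the radical at C3 to be stabilised by N4 on one side and the amidine carbon on the other. It judged that spin should spread over C3, N4 and the imine-like nitrogen. N4 should be somewhat deactivated by its urea-type carbonyl.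

B: And the energy of the step?

A: The forecaster expected C3-H3 to be considerably weaker than H3-O5. It reasoned that the step should therefore release energy. It expected polar charge transfer toward the oxyl to lower the intrinsic barrier. It expected the loss of zero-point energy in the stretching mode to take off some of the barrier. The tighter arrangement should add a little free energy back.

B: What shape would that give the transition state?

A: It expected a slightly early transition state because of the exothermic step. H3 should remain closer to C3 than to O5.

B: What does the calculation say?

A: Energies are gas-phase free energy (low modes after Grimme, at 298 K and 1 atm), measured from the complex of both partners. OrbMol v2 (a neural network potential) provided both geometries and energies. The potential was fitted to ωB97M-V with def2-TZVPD. The electronic energies were corrected by a small network trained on like steps at the potential's target DFT level.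

B: How do the two sides compare?

A: The step comes with an energy of reaction of -0.3 kcal/mol between the path's two minima, with the products together as one complex. At this level and between these minima, the step releases less energy than the forecast of a considerably weaker C3-H3 implied.

B: And what is the barrier?

A: The calculation arrives at a 19.2 kcal/mol barrier. The blind guess of 8.0 kcal/mol for the barrier ended up 11.2 kcal/mol too low. The start is one located arrangement of the partners, in one conformer, which need not be the lowest.

B: What happens in the bonds around the two reacting centres?

A: On the substrate side there is C3-N4 measuring 1.44 Å in the path's first minimum, C3-N4 measuring 1.39 Å in the transition state and C3-N4 measuring 1.34 Å at the path's end. On the oxyl side there is N1-O5 measuring 1.25 Å at the reactant end, N1-O5 measuring 1.32 Å at the transition state and N1-O5 measuring 1.36 Å at the path's product end.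

B: And the bond that breaks?

A: The optimised structures have C3-H3 measuring 1.09 Å at the path's reactant end and C3-H3 measuring 1.30 Å at the transition state. The forecast of 1.25 Å for C3-H3 came out 0.05 Å too short.

B: And the bond that forms?

A: Here the computed structures have H3-O5 measuring 1.26 Å at the saddle and H3-O5 measuring 0.98 Å at the path's end. The blind guess of 1.31 Å for H3-O5 at the transition state came out 0.05 Å too long. A hydrogen bond that is not drawn joins the former H3 to a nitrogen (two bonds from C3) at the end. The thermal terms come from the potential without the correction.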